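Before any calculation, the forecaster could see the structures, the bonds that change, the level and the medium, and it could see no number. The step as drawn is `C[C:8](=[C:1](\C)N)/[C:5](C)=[N:6]/N>>C[C:8]1=[C:5](C)[N:6](N)[C:1]1(C)N`. C1 carries a methyl group and an amino group, C8 and C5 each carry a methyl group, and N6 carries an amino group. The open chain runs from C1 through C8 and C5 to N6, with double bonds at C8-C1 and C5-N6. C1-N6 forms, so the two chain ends join and a four-membered ring closes. C8-C1 drops to a single bond, C5-N6 drops to a single bond and C5-C8 rises to a double bond. No bond breaks.

The forecaster pictured a thermal four-electron electrocyclic ring closure. It thought the closure would trade a conjugated chain for a small ring with one double bond between C8 and C5. This should be the uphill direction of the more familiar ring opening, with the product above the reactant in energy. The forecaster argued that the loss of conjugation and the closing of the small ring would dominate the barrier. The amino group on C1 should push electron density into the chain and N6 should pull weakly. The forecaster expected this polarization to lower the barrier somewhat below that of a bare hydrocarbon analogue. Methyl groups at every chain carbon would work against that gain. The quaternary centre expected at C1 would add to the cost. An uphill closure should also place the transition state toward the product. The forecaster expected a late transition state with the forming C1-N6 bond already short.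

Unless something else is named, an energy here is an electronic energy at ωB97M-V/def2-TZVP on geometries from B3LYP-D3(BJ)/def2-SVP in the gas phase, and a barrier is counted from the minimum at the reactant end of the path. The vibrational analysis gives a single imaginary frequency of 222i cm-1. The climb comes out as a barrier of 41.0 kcal/mol in electronic energy above the minimum at the reactant end of the path at ωB97M-V/def2-TZVP//B3LYP-D3(BJ)/def2-SVP in the gas phase. The blind forecast of 37.0 kcal/mol for the barrier in electronic energy above the minimum at the reactant end of the path at ωB97M-V/def2-TZVP//B3LYP-D3(BJ)/def2-SVP in the gas phase was 4.0 kcal/mol too low. The ring closure carries a 17.1 kcal/mol reaction energy in electronic energy between the minima at the two ends of the path at ωB97M-V/def2-TZVP//B3LYP-D3(BJ)/def2-SVP in the gas phase.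

The geometry comes next, beginning with the new bond. The optimised structure shows C1-N6 measuring 2.17 Å at the transition state. The forecast of 1.98 Å for C1-N6 was 0.19 Å too short. The path then arrives at C1-N6 measuring 1.56 Å at the product end of the path.

Bond orders are Wiberg bond orders in the IAO basis and charges are IAO charges, at B3LYP-D3(BJ)/def2-SVP. The forming bond carries a C1-N6 bond order of 0.37 at the transition state, and C1-N6 stands at 39% of its change in bond order. The bonds of the chain show a C8-C1 bond order of 1.19, a C5-C8 bond order of 1.45 and a C5-N6 bond order of 1.36. Concerning where the step stands along the path, the blind forecast that the transition state would be late does not hold: the transition state is early.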